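`[CH:7]#[N+:4][NH-:5].O=[N+]([O-])c1ccc([C:9]#[CH:6])cc1`

Ring of the reacting atoms at the saddle point: five atoms, C7, N4, N5, C6 and C9, in the reaction `[CH:7]#[N+:4][NH-:5].O=[N+]([O-])c1ccc([C:9]#[CH:6])cc1>>O=[N+]([O-])c1ccc(-[c:9]2[cH:7][n:4][nH:5][cH:6]2)cc1`. As drawn, from left to right, this step is a 1,3-dipolar cycloaddition of a nitrile imine to an alkyne.

Note to self, the partners. `[CH:7]#[N+:4][NH-:5]` is a three-atom chain. C7 at one end carries one hydrogen and is triple-bonded to N4; N4 in the middle carries the formal plus charge and no hydrogen; N5 at the other end carries one hydrogen and the formal minus charge. `[CH:6]#[C:9]c1ccc([N+](=O)[O-])cc1` is a benzene ring with two substituents para to each other, a nitro group and an ethynyl group. In the ethynyl group, C9 is the carbon attached to the benzene ring and C6 is the terminal carbon, with one hydrogen. The nitro group stands on the far side of the benzene ring from the reacting atoms and none of its bonds changes.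

Two bonds form, each from one end of the chain to one carbon of the triple bond: C7-C9 joins carbon to carbon, and N5-C6 joins the hydrogen-bearing nitrogen to the terminal carbon. C7-N4 and C9-C6 are both drawn as triple bonds on the left, and both are ring bonds on the right. N4-N5 joins the two nitrogens on both sides of the arrow.

New on the right is a pyrazole ring, five atoms as drawn, with no formal charge on any of them: C9 bears the nitrophenyl group, C7 and C6 each bear one hydrogen, N5 bears one hydrogen, and N4 bears none.

Both barriers count from the separated molecules, at B3LYP-D3(BJ)/def2-SVP in the gas phase, with geometries and harmonic frequencies of that level; in this class two molecules meet at the saddle point. The energy that vibrations keep at absolute zero, the zero-point energy, differs between starting point and saddle point: that difference is added. This reaction's barrier: 5.9 kcal/mol in electronic energy, 6.9 kcal/mol with zero-point energy; the correction is +1.0 kcal/mol. In the 108 reactions counted for this class the median correction is +0.8 kcal/mol, four in five from +0.5 kcal/mol to +1.1 kcal/mol. Among these reactions a correction of +0.8 kcal/mol brought the electronic barrier to the one with zero-point energy, within a margin of 0.3 kcal/mol, in at least four cases in five. This reaction's own sum, 6.7 kcal/mol, misses the computed 6.9 kcal/mol by 0.2 kcal/mol: inside the margin.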